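`CC(=O)c1ccc(/[CH:2]=[CH:8]/[CH2:6][S@:3](C)=[O:1])cc1>>CC(=O)c1ccc([C@@H:2]([CH:8]=[CH2:6])[O:1][S:3]C)cc1`

`C[S@:3](=[O:1])[CH2:6]/[CH:8]=[CH:2]/C1CC1>>C[S:3][O:1][C@@H:2](C1CC1)[CH:8]=[CH2:6]`

As drawn, from left to right, either reaction is a [2,3]-sigmatropic rearrangement of an allylic sulfoxide or selenoxide (the Mislow-Evans type).

In both the 4-acetylphenyl member and the cyclopropyl member, the reacting chain is the same: the sulfur S3 carries O1 and a methyl group and is bonded to the methylene carbon C6, and C6 is bonded to C8, which is joined by a double bond to C2. Each reactant is therefore an allylic sulfoxide, with a stereocentre at S3 as drawn. In both reactions the new bond C2-O1 forms and the bond C6-S3 breaks. C8-C6 rises to a double bond, while C2-C8 and S3-O1 each drop to a single bond. At the transition state the reacting atoms O1, S3, C6, C8 and C2 form a ring of five atoms. The one group that differs sits directly on C2, the carbon that receives O1. In the 4-acetylphenyl member it is a benzene ring bonded to C2 through one ring carbon, with an acetyl group at the ring position opposite that carbon. In the cyclopropyl member it is a three-membered carbon ring bonded to C2 through one of its carbons. Each product is a methyl sulfenate ester: O1 links S3 to C2, and C2 is a stereocentre as drawn, bearing a hydrogen, the varied group and a vinyl unit that ends in the methylene carbon C6.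

A gap is called only where it is larger than 1.0 kcal/mol; no structure is optimised anew for the other kind of energy: geometries and harmonic frequencies are those of B3LYP-D3(BJ)/def2-SVP; the zero of both barriers is the reactant at its lowest located minimum; the level and the medium stay the same throughout: B3LYP-D3(BJ)/def2-SVP, in the gas phase; for the free energies every molecule counts as an ideal gas at 1 atm and 298.15 K. For the 4-acetylphenyl member the barrier in electronic energy is 13.6 kcal/mol, for the cyclopropyl member it is 12.5 kcal/mol; between the two lies a gap of 1.1 kcal/mol, the cyclopropyl member being the lower. The 4-acetylphenyl member's barrier stands at 13.1 kcal/mol and the cyclopropyl member's at 12.6 kcal/mol in free energy: the two lie 0.5 kcal/mol apart, too close to call. With the change of the kind of energy the 4-acetylphenyl member's barrier moves by -0.5 kcal/mol and the cyclopropyl member's by +0.1 kcal/mol; taken as the cyclopropyl member's barrier less the 4-acetylphenyl member's, the gap is -1.1 kcal/mol in electronic energy and -0.5 kcal/mol in free energy, a move of 0.6 kcal/mol. For the 155 pairs counted in this class, which 130 reactions make up, barriers move by 0.3 kcal/mol in the median, gaps by 0.4 kcal/mol, each taken without its sign; in eight of ten pairs the gap moves by 1.0 kcal/mol at most; the order that is called in electronic energy, in 99 pairs, stands in free energy in 86, is turned round in none and is too close to call in 13; the class's count takes in this pair too. Turning to a further pair of the class, the gap in free energy is estimated as the gap in electronic energy, plus or minus 1.0 kcal/mol in eight cases of ten; the barriers themselves move no further in this class: 0.3 kcal/mol in the median against 0.4 kcal/mol; none of these numbers says how accurate the harmonic treatment is. For this pair the gap's move is 0.6 kcal/mol: within the 1.0 kcal/mol that covers eight cases of ten; and the order that is called in electronic energy cannot be called in free energy.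

How often such an estimate holds was counted on some computed cases of the class; for further cases it may hold less often.

Outside that comparison, on the same geometries, the more reliable ωB97M-V/def2-TZVP gives electronic barriers of 26.6 kcal/mol for the 4-acetylphenyl member and 26.0 kcal/mol for the cyclopropyl member.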